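The ring to watch in `C[N:9]=[N+:2]=[N-:4].C[C:1]#[C:5]c1cccc(Cl)c1>>C[n:9]1[n:2][n:4][c:1](C)[c:5]1-c1cccc(Cl)c1` is the one the reacting atoms form at the saddle point: five atoms, N9, N2 and N4 from the azide `CN=[N+]=[N-]`, C1 and C5 from the alkyne `CC#Cc1cccc(Cl)c1`.

As drawn, from left to right, this step is a 1,3-dipolar cycloaddition of an azide to an alkyne.

Reading the drawing the way anyone planning this coupling does, two bonds form, N9-C5 and N4-C1. N9 carries the methyl group of the azide. C5 carries the chlorophenyl ring, and C1 carries the methyl group of the alkyne. So in `C[c:1]1[n:4][n:2][n:9](C)[c:5]1-c1cccc(Cl)c1` the methyl group on N9 and the chlorophenyl ring stand on neighbouring ring atoms, and the methyl group on C1 stands next to N4.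

The saddle point and the minima on both sides were optimised at B3LYP-D3(BJ)/def2-SVP, in the gas phase. Every other level below is a single point on those same geometries. Two questions are open. How high is the saddle point above the two starting molecules at the geometry's own level? And what does each of the other levels make of the same structures?

Now the energies. Unless something else is named, an energy here is an electronic energy at B3LYP-D3(BJ)/def2-SVP in the gas phase and a barrier is counted from the separated molecules. The geometry's own level gives a barrier of 14.8 kcal/mol in electronic energy above the separated molecules at B3LYP-D3(BJ)/def2-SVP in the gas phase. The first single point is that same level minus its dispersion term. It gives a barrier of 22.1 kcal/mol in electronic energy above the separated molecules at B3LYP/def2-SVP//B3LYP-D3(BJ)/def2-SVP in the gas phase. Then one functional is taken through two basis sets. The first basis set returns a barrier of 18.7 kcal/mol in electronic energy above the separated molecules at ωB97X-D/def2-SVP//B3LYP-D3(BJ)/def2-SVP in the gas phase. The second returns a barrier of 22.7 kcal/mol in electronic energy above the separated molecules at ωB97X-D/def2-TZVP//B3LYP-D3(BJ)/def2-SVP in the gas phase. Two further levels remain, each with its own functional and basis set. One of them yields a barrier of 19.9 kcal/mol in electronic energy above the separated molecules at M06-2X/6-311+G(d,p)//B3LYP-D3(BJ)/def2-SVP in the gas phase. The other yields a barrier of 20.2 kcal/mol in electronic energy above the separated molecules at ωB97M-V/def2-TZVP//B3LYP-D3(BJ)/def2-SVP in the gas phase.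

What about the whole step, from the two molecules to the finished ring? The geometry's own level has a reaction energy of -72.0 kcal/mol in electronic energy between the separate, relaxed molecules of the two sides at B3LYP-D3(BJ)/def2-SVP in the gas phase. The first single point has a reaction energy of -63.8 kcal/mol in electronic energy between the separate, relaxed molecules of the two sides at B3LYP/def2-SVP//B3LYP-D3(BJ)/def2-SVP in the gas phase. The pair of basis sets comes next, with a reaction energy of -79.3 kcal/mol in electronic energy between the separate, relaxed molecules of the two sides at ωB97X-D/def2-SVP//B3LYP-D3(BJ)/def2-SVP in the gas phase. Its second member brings a reaction energy of -71.7 kcal/mol in electronic energy between the separate, relaxed molecules of the two sides at ωB97X-D/def2-TZVP//B3LYP-D3(BJ)/def2-SVP in the gas phase. The two remaining levels close the list, first with a reaction energy of -72.6 kcal/mol in electronic energy between the separate, relaxed molecules of the two sides at M06-2X/6-311+G(d,p)//B3LYP-D3(BJ)/def2-SVP in the gas phase. The final entry is a reaction energy of -73.2 kcal/mol in electronic energy between the separate, relaxed molecules of the two sides at ωB97M-V/def2-TZVP//B3LYP-D3(BJ)/def2-SVP in the gas phase.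

Now set the barriers against the geometry's own level, in the same order. The term that separates that level from the first single point is the dispersion term: at B3LYP-D3(BJ)/def2-SVP, in electronic energy, the D3(BJ) dispersion term lowers the barrier, counted from the separated molecules, by 7.3 kcal/mol. For the first of the pair of basis sets, going from B3LYP-D3(BJ)/def2-SVP to ωB97X-D/def2-SVP//B3LYP-D3(BJ)/def2-SVP, in electronic energy in the gas phase, raises the barrier, counted from the separated molecules, by 3.9 kcal/mol. For the second of the pair, going from B3LYP-D3(BJ)/def2-SVP to ωB97X-D/def2-TZVP//B3LYP-D3(BJ)/def2-SVP, in electronic energy in the gas phase, raises the barrier, counted from the separated molecules, by 7.9 kcal/mol. Of the two remaining levels, going from B3LYP-D3(BJ)/def2-SVP to M06-2X/6-311+G(d,p)//B3LYP-D3(BJ)/def2-SVP, in electronic energy in the gas phase, raises the barrier, counted from the separated molecules, by 5.1 kcal/mol. For the final one, going from B3LYP-D3(BJ)/def2-SVP to ωB97M-V/def2-TZVP//B3LYP-D3(BJ)/def2-SVP, in electronic energy in the gas phase, raises the barrier, counted from the separated molecules, by 5.4 kcal/mol.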